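The question: which bonds change in `C[CH:2](C)[C:5](C)(N)[CH2:7][C:1](N)=O>>C[C:5](N)=[CH2:7].C[CH:2](C)[C:1](N)=O`, and what does the barrier of this step come to in two kinds of calculation? C2-C1 has to be made, C5-C2 and C7-C1 have to be broken, and C5-C7 rises to a double bond. A class means here the same pattern of bonds that form, break or change their order, between the same elements; its members are steps of two public data sets, computed anew.

The single reactant, `C[CH:2](C)[C:5](C)(N)[CH2:7][C:1](N)=O`, is an open chain with a primary amide group at one end. C1 is the carbonyl carbon of that group: it bears the oxygen by a double bond, the amide nitrogen and C7. C7 is a methylene carbon joined to C1 and C5. C5 carries no hydrogen: it bears a methyl group, an amino group, C7 and C2. C2 bears one hydrogen and two methyl groups, and with them it makes up an isopropyl group on C5.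

The four reacting atoms are all carbons, and they are linked in a line: C2 to C5, C5 to C7, C7 to C1. The new bond C2-C1 joins the two ends of that line, and at the saddle point the reacting atoms form a ring of four atoms.

One molecule gives two. The first is `[CH2:7]=[C:5](C)N`, in which C5 bears its methyl and amino groups and the new double bond to C7, now a methylene end. The second is the amide `C[CH:2](C)[C:1](N)=O`, in which the isopropyl group stands on C1. The carbon-oxygen double bond, the two carbon-nitrogen bonds and every bond to hydrogen stay as drawn, and no atom carries a formal charge on either side.

Gas phase, electronic energies, barriers from the minimum at the reactant end of the path; the geometries come from B3LYP-D3(BJ)/def2-SVP. This step's barrier reads 85.0 kcal/mol at M06-2X/def2-TZVP and 84.7 kcal/mol at ωB97M-V/def2-TZVP, a move by -0.3 kcal/mol. In its class, 413 steps computed alike, the same change comes to +0.6 kcal/mol in the median and to between -0.9 kcal/mol and +1.7 kcal/mol in eight of ten: this step lies inside that span. For a next step of this class computed alike: add the class's median to the barrier at M06-2X/def2-TZVP and allow for 1.5 kcal/mol: in eight of ten or more of these steps the sum lay that near the barrier at ωB97M-V/def2-TZVP. For this step the sum is 85.6 kcal/mol and the barrier at ωB97M-V/def2-TZVP 84.7 kcal/mol: 0.9 kcal/mol apart, within the allowance; without the median added the miss is 0.3 kcal/mol; this step is one of the 413 steps counted.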